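The triene `CC(C)(C)[C:4](=[CH2:5])/[CH:1]=[CH:9]\[CH:6]=[CH:7]/[CH3:8]` has a tert-butyl group on C4, and C4 also carries the methylene end C5. At the other end of the chain stands the methyl carbon C8, which bears the hydrogen H8. Between C4 and C8 lie C1, C9, C6 and C7. C1 carries one hydrogen and stands next to the carbon with the tert-butyl group.

Where can H8 go? Both paths take it off C8, and they part over the carbon that receives it.

The one-seven hydrogen shift to EZ-alkenes is drawn as `CC(C)(C)[C:4](=[CH2:5])/[CH:1]=[CH:9]\[CH:6]=[CH:7]/[CH3:8]>>CC(C)(C)/[C:4]([CH3:5])=[CH:1]/[CH:9]=[CH:6]\[CH:7]=[CH2:8]`. Here H8-C5 forms and H8-C8 breaks. C4-C5 drops to a single bond, C1-C4 rises to a double bond, C9-C1 drops to a single bond, C6-C9 rises to a double bond, C7-C6 drops to a single bond and C8-C7 rises to a double bond. In the product the tert-butyl group stands on C4 beside a new methyl group, C5, and C8 has become a methylene end.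

The one-five hydrogen shift to Z-alkene is drawn as `C=C(C(C)(C)C)/[CH:1]=[CH:9]\[CH:6]=[CH:7]/[CH3:8]>>C=C(C(C)(C)C)[CH2:1]/[CH:9]=[CH:6]\[CH:7]=[CH2:8]`. Here H8-C1 forms and H8-C8 breaks. C9-C1 drops to a single bond, C6-C9 rises to a double bond, C7-C6 drops to a single bond and C8-C7 rises to a double bond. The double bond at the tert-butyl end stays as drawn, and C1 ends with two hydrogens.

What would the structures alone lead one to expect? The forecaster reasoned that the one-five shift would need a tight and nearly planar cycle with squeezed angles. It thought that this cycle would lose part of the conjugation. The forecaster pictured the one-seven shift as a helical coil that would bring C5 and C8 together with no squeezing of angles. It reasoned that the conjugation of the triene should largely stay in place. The forecaster expected that the one-seven hydrogen shift would have the lower barrier by a clear margin.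

The level is ωB97M-V/def2-TZVP//B3LYP-D3(BJ)/def2-SVP in the gas phase, the energies are given in electronic energy and a barrier is counted from the reactant at its lowest located minimum, unless something else is named. On the two barriers themselves, the blind forecast that the one-seven hydrogen shift to EZ-alkenes path would have the lower barrier holds: the barrier in electronic energy above the reactant at its lowest located minimum at ωB97M-V/def2-TZVP//B3LYP-D3(BJ)/def2-SVP in the gas phase on the one-five hydrogen shift to Z-alkene path, 40.7 kcal/mol, is higher than that on the one-seven hydrogen shift to EZ-alkenes path, 27.7 kcal/mol. The blind forecast of 9.0 kcal/mol for the gap by which the one-seven hydrogen shift to EZ-alkenes path would lie below the other, both barriers taken in electronic energy above the reactant at its lowest located minimum at ωB97M-V/def2-TZVP//B3LYP-D3(BJ)/def2-SVP in the gas phase, came out 4.0 kcal/mol too small.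

What then stands between the two paths? The one-seven hydrogen shift to EZ-alkenes path is favoured over the one-five hydrogen shift to Z-alkene path, of the paths computed, and the barrier in electronic energy above the reactant at its lowest located minimum at ωB97M-V/def2-TZVP//B3LYP-D3(BJ)/def2-SVP in the gas phase of the one-seven hydrogen shift to EZ-alkenes path lies 13.0 kcal/mol below that of the one-five hydrogen shift to Z-alkene path.

How far has the hydrogen moved at each transition state? Charges are IAO charges and bond orders are Wiberg bond orders in the IAO basis, at B3LYP-D3(BJ)/def2-SVP. For the bonds to H8 on the first path, at the transition state of the one-seven hydrogen shift to EZ-alkenes path, H8-C8 and H8-C5 are about equally far along. The second path comes next: at the transition state of the one-five hydrogen shift to Z-alkene path, H8-C8 and H8-C1 are about equally far along. For the place of the saddle point along each path, the transition state is central in both paths.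

What do the two saddle points share? Set side by side, the two paths are about the same in the mean share of their change in bond order that the two forming and breaking bonds have made, the charge on H8, the charge on C8 and the synchronicity, all at the transition state.

And what differs? The two paths part at the carbon that takes up H8. There the calculation has a charge of -0.34 e on C5 at the transition state of the one-seven hydrogen shift to EZ-alkenes path beside a charge of -0.21 e on C1 at the transition state of the one-five hydrogen shift to Z-alkene path.

Where do the paths end? As for the two products, the reaction energy in electronic energy between the reactant and the product, each at its lowest located minimum at ωB97M-V/def2-TZVP//B3LYP-D3(BJ)/def2-SVP in the gas phase on the one-five hydrogen shift to Z-alkene path, 3.2 kcal/mol, is higher than that on the one-seven hydrogen shift to EZ-alkenes path, -1.7 kcal/mol.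

One question remains: what do the barriers come to at the level of the geometries? There, the barrier in electronic energy above the reactant at its lowest located minimum at B3LYP-D3(BJ)/def2-SVP in the gas phase on the one-seven hydrogen shift to EZ-alkenes path, 20.6 kcal/mol, is lower than that on the one-five hydrogen shift to Z-alkene path, 38.0 kcal/mol.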